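The bonds to make and break in `CC(C)O[C:9](=[CH2:3])[N-:7][N+:1]#[C:6]c1ccccc1>>CC(C)O[C:9]1=[N:7][N:1]=[C:6](c2ccccc2)[CH2:3]1` are quickly named: C6-C3 has to be made, and no pair of bonded atoms comes apart. The starting material is a neutral open chain with two formal charges inside it, and its backbone runs C3, C9, N7, N1, C6. C3 is the methylene end of the chain. It carries two hydrogens and is double-bonded to C9. C9 has no hydrogen; it carries the isopropoxy group through the oxygen atom and is singly bonded to N7. N7 bears a formal negative charge, and its neighbour N1 bears a formal positive charge. N1 is triple-bonded to C6, and C6, the other end of the chain, carries the phenyl ring. The reaction bends nothing more exotic than this chain back on itself: its two ends meet, and C6-C3 forms. C9-C3 drops to a single bond, N7-C9 rises to a double bond, and C6-N1 goes from a triple to a double bond. The formal charges on N7 and N1 are gone. The product contains a new five-membered ring. Its methylene, C3, now links C6 and C9.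

We have computed 34 reactions of this reaction's class ourselves and counted them into a card (a summary in numbers, counted over reactions of one class); as drawn, each of them is a 1,5-electrocyclisation of an N-vinyl nitrile imine; they all start from an N-vinyl nitrile imine with phenyl on the nitrile carbon and a group on the vinyl carbon that bears nitrogen. At ωB97M-V/def2-TZVP//B3LYP-D3(BJ)/def2-SVP in the gas phase, all energies are electronic; a barrier counts from the minimum at the reactant end of the path. 13.3 kcal/mol is the card's median barrier, and 11.8 kcal/mol to 14.4 kcal/mol holds eight of ten of its barriers. As an estimate for a member left out, the median of the others has a mean absolute error of 0.8 kcal/mol; for 91% of the members it lies within two kcal/mol. For this reaction, left out of the count, the card says 13.3 kcal/mol. The calculation on this reaction itself puts the barrier at 11.3 kcal/mol. Held against the range that eight in ten of the card's barriers fill, this barrier lies under its lower end. The estimate missed by 2.0 kcal/mol, too high; that is larger than the card's mean error of 0.8 kcal/mol. At the saddle point, eight of ten of the card's reactions show C6-C3 at 2.39 Å to 2.45 Å; estimate 2.41 Å, calculation 2.49 Å.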